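Take the reactant, `C/[N:8]=[CH:3]/[CH-:4][N+:9]#[C:7]C#N`: a methyl group sits on N8, a cyano group sits on C7, and C3 and C4 each carry one hydrogen. On the other side stands `C[n:8]1[cH:3][cH:4][n:9][c:7]1C#N`. The step drawn here, read from left to right, is a ring closure of a C-imidoyl nitrile ylide to an imidazole. Where are the charges in the reactant? C4 bears the formal negative charge and N9 the formal positive charge, and N9 is triply bonded to C7; the product, an uncharged molecule, carries neither. What is new on the product side? One bond: C7-N8 forms. That closure gives a five-membered ring. And what is gone? Every atom keeps its bonded partners, so the drawing shows no bond broken. Write the ring with localised bonds and you can read off the rest: C3-N8 drops to a single bond, C4-C3 rises to a double bond, and C7-N9 goes from triple to double. In this class one molecule becomes another; both reaction energies are differences between the reactant and the product, each at its lowest located minimum, product side less reactant side; geometries, harmonic frequencies and energies are all computed at B3LYP-D3(BJ)/def2-SVP in the gas phase; free energies are for ideal gases at 298.15 K, each species at 1 atm; the entropy term of a correction is minus that temperature times the change of entropy, so a loss of entropy gives it a plus sign. A correction of +4.1 kcal/mol leads from this step's reaction energy of -61.0 kcal/mol in electronic energy to -56.9 kcal/mol in free energy. +1.9 kcal/mol is the entropy term by itself: with the count of molecules unchanged, translation carries over and rotation nearly so; the rest of the correction, +2.2 kcal/mol, is zero-point energy and thermal enthalpy. Taking every class together, over 17,607 computed steps in which one molecule becomes another, none larger than 26 non-hydrogen atoms, the corrections centre on a median of +0.1 kcal/mol, with four in five between -1.6 kcal/mol and +3.1 kcal/mol; so the rule by the count of molecules reads, for a step of no known class: its electronic reaction energy unchanged, with 3.0 kcal/mol as the margin. Within the class, over 77 counted steps, the correction has its median at +4.9 kcal/mol; +3.8 kcal/mol to +5.8 kcal/mol holds four of five; this step lies inside that range. The reaction energy in free energy of a further step of this class is estimated as its electronic reaction energy plus 4.9 kcal/mol, the margin being 1.1 kcal/mol, and at least four in five of the counted corrections lie that near the median; the two margins come from how far the corrections scatter; the error of the level itself is in neither. Worked on this step, the rule by the count of molecules keeps -61.0 kcal/mol; the calculation has -56.9 kcal/mol; the two lie 4.1 kcal/mol apart, outside the count's margin of 3.0 kcal/mol. With the class's median instead, -61.0 kcal/mol plus 4.9 kcal/mol makes -56.1 kcal/mol, 0.8 kcal/mol away from the computed -56.9 kcal/mol, inside the class's margin of 1.1 kcal/mol; the nearer estimate is the class's. With the geometries unchanged, a better level, ωB97M-V/def2-TZVP, gives this step an electronic reaction energy of -68.5 kcal/mol.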